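`C[N:4]=[N+:8]=[N-:7].O=[N+]([O-])c1cccc([C:9]#[CH:3])c1>>C[n:4]1[n:8][n:7][c:9](-c2cccc([N+](=O)[O-])c2)[cH:3]1`

`C[N:4]=[N+:8]=[N-:7].c1coc([C:9]#[CH:3])n1>>C[n:4]1[n:8][n:7][c:9](-c2ncco2)[cH:3]1`

Read from left to right, both reactions drawn here are of one class: each is a 1,3-dipolar cycloaddition of an azide to an alkyne.

One group differs between the two structures: on C9 of the alkyne, the 3-nitrophenyl member carries a 3-nitrophenyl ring and the oxazol-2-yl member carries an oxazol-2-yl ring. The rest of the drawing is shared. The azide is methyl azide in both, with its methyl group on N4, N8 in the middle of the chain and N7 at the free end. Each alkyne has C9 triply bonded to C3, and C3 carries a hydrogen.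

In both members two bonds form, N4-C3 and N7-C9. N4-N8 drops to a single bond, and C3-C9, a triple bond in the alkyne, is drawn as a double bond in the product.

The changed group stands directly on C9, an atom that gains a new bond, and its attachment point is one bond away from C3. In the 3-nitrophenyl member it is a benzene ring bonded to C9, with the nitro group meta to that link. In the oxazol-2-yl member it is a five-membered ring of three carbons, one oxygen and one nitrogen, bonded to C9 through the carbon between oxygen and nitrogen.

Each product is a five-membered ring of N4, N8, N7, C9 and C3, with the methyl group on N4, a hydrogen on C3 and the varied group on C9.

A gap is called only where it is larger than 1.0 kcal/mol; each structure is optimised at B3LYP-D3(BJ)/def2-SVP, and the harmonic frequencies are computed on it at the same level; a barrier means, for both members, the height above the separated molecules; the level B3LYP-D3(BJ)/def2-SVP and the gas phase apply to every barrier here; the free energies are for 298.15 K, each molecule taken as an ideal gas at 1 atm; from two separated molecules a barrier in free energy also counts the free motion that is lost when the two move as one at the saddle point, which the electronic energy leaves out.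

The 3-nitrophenyl member comes to a barrier of 14.0 kcal/mol in electronic energy, the oxazol-2-yl member to one of 13.6 kcal/mol; with 0.4 kcal/mol between the two, the barriers are too close to call.

For the 3-nitrophenyl member the barrier in free energy is 26.4 kcal/mol, for the oxazol-2-yl member it is 25.3 kcal/mol: the two lie 1.1 kcal/mol apart, and the oxazol-2-yl member has the lower barrier.

From electronic energy to free energy the 3-nitrophenyl member's barrier moves by +12.4 kcal/mol and the oxazol-2-yl member's by +11.7 kcal/mol; taken as the oxazol-2-yl member's barrier less the 3-nitrophenyl member's, the gap is -0.4 kcal/mol in electronic energy and -1.1 kcal/mol in free energy, a move of 0.7 kcal/mol.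

Taking the counted pairs of the class together, 420 pairs of 327 reactions, a barrier's move has a median size of 12.5 kcal/mol, a gap's move one of 0.5 kcal/mol, and eight of ten gaps move by no more than 1.0 kcal/mol; where the gap is called in electronic energy, in 226 pairs, the order holds in free energy in 165, turns in 3 and is too close to call in 58; this pair is one of those counted.

When a further pair of the class is taken up, what the gap is in electronic energy serves as the estimate in free energy, and eight of ten stay within 1.0 kcal/mol of that; a barrier by itself moves by 12.5 kcal/mol in the median, at least twice as far as a gap (0.5 kcal/mol); these numbers leave aside how near the harmonic treatment comes to the truth.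

Worked on this pair: a move of 0.7 kcal/mol, within the allowance of 1.0 kcal/mol; in electronic energy the two are too close to call; in free energy the oxazol-2-yl member has the lower barrier.

How often such an estimate holds was counted on some computed cases of the class; for further cases it may hold less often.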